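Which bonds change in `CN(C)C(=O)[C@H:2]1C[CH:5]=[CH:1][CH:6]=[CH:3]1>>CN(C)C(=O)[C:2]1=[CH:3][CH:6]=[CH:1][CH2:5]C1`, and what does each reacting atom bear at the end of the step?

C2 carries the dimethylamide group through its carbonyl carbon and also carries H2. Its two remaining bonds go into the ring, one to C3 and one to the ring methylene, which has no label. These four different substituents make C2 the one stereocentre of the reactant. The amide nitrogen bears two methyl groups, and neither these nor the carbonyl oxygen belong to the reacting atoms. The reactant is a cyclohexadiene: a six-membered carbon ring with double bonds C3-C6 and C1-C5, joined by the single bond C6-C1. Each of C3, C6, C1 and C5 bears one hydrogen. C3 stands next to C2, and C5 stands next to the ring methylene, so the chain C2, C3, C6, C1, C5 holds five of the ring carbons and the methylene is the sixth.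

The step drawn here, read from left to right, is a [1,5]-sigmatropic hydrogen shift.

One bond forms and one breaks: H2-C2 breaks and H2-C5 forms. The other four changes lie along the same chain of ring carbons. C2-C3 rises to a double bond, and C6-C1 rises to a double bond. C3-C6 drops to a single bond, and C1-C5 drops to a single bond. The ring keeps its six carbons, and the bonds of the dimethylamide group stay as drawn.

The product is again a cyclohexadiene, with its new diene running over C2, C3, C6 and C1. C2 has lost its hydrogen and its stereocentre, and it bears the dimethylamide group on the end of this diene. C5 has become a second ring methylene, holding the former H2 and its original hydrogen, directly bonded to the unlabelled methylene.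

Both barriers count from the reactant at its lowest located minimum, at B3LYP-D3(BJ)/def2-SVP, with geometries and harmonic frequencies of that level, as an ideal gas at 298.15 K and 1 atm; in this class one molecule passes through the saddle point.

A Gibbs free energy of activation adds to the electronic barrier the changes in zero-point energy, thermal enthalpy and, times minus the temperature, entropy.

This reaction's barrier: 39.5 kcal/mol in electronic energy, 36.8 kcal/mol in free energy; the correction is -2.7 kcal/mol.

Four in five of 610 counted reactions of the class show a correction from -2.9 kcal/mol to -1.1 kcal/mol, median -1.9 kcal/mol; here it lies inside that range.

A margin of 1.0 kcal/mol around the electronic barrier less 1.9 kcal/mol took in at least four in five of these reactions: keep it for a further reaction.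

Here: 39.5 kcal/mol less 1.9 kcal/mol leaves 37.6 kcal/mol, against 36.8 kcal/mol computed: 0.8 kcal/mol apart, inside the margin.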